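`CC(C)/[CH:8]=[S+:6]/[O-:9].Fc1cccc([CH:5]=[CH2:2])c1`

Let us put the ring on the board: five reacting atoms, C8, S6, O9, C2 and C5. Here is the reaction as drawn, with those labels on it: `CC(C)/[CH:8]=[S+:6]/[O-:9].Fc1cccc([CH:5]=[CH2:2])c1>>CC(C)[C@@H:8]1[S:6][O:9][CH2:2][C@H:5]1c1cccc(F)c1`. We read the left side slowly. In the left-hand molecule C8 carries a hydrogen and the isopropyl group, and a double bond joins it to S6. S6 bears the formal positive charge, and O9, singly bonded to S6, bears the formal negative charge. In the right-hand molecule C5 and C2 are the two carbons of the vinyl group: C5 holds the aryl ring with its fluorine, and C2 is the methylene end.

Now the product side. We walk round the drawn ring: C8 to S6, S6 to O9, O9 to C2, C2 to C5, and C5 back to C8. That ring holds one sulfur, one oxygen and three carbons, and the formal charges are gone. C8 keeps the isopropyl group and C5 keeps the aryl ring, both drawn as stereocentres. Two bonds form, C8-C5 and O9-C2. C8-S6 drops to a single bond, and C5-C2 drops to a single bond.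

As drawn, from left to right, this step is a 1,3-dipolar cycloaddition of a sulfine (a thiocarbonyl oxide) to an alkene. The path has a single stage. The transition state we follow is the exo one.

Our walk along the path needs its ground rules: barriers are counted from the complex of the two partners; unless something else is named they are given in electronic energy, in the gas phase, at B3LYP-D3(BJ)/def2-SVP. For the bonds, bond orders are Wiberg bond orders in the IAO basis and charges are IAO charges.

Our eyes go to the two pairs of atoms that the new bonds will join: C8 with C5, and O9 with C2. At 3% of the stretch of the path in which the bonds change the electronic energy at B3LYP-D3(BJ)/def2-SVP in the gas phase is 7.5 kcal/mol above the complex of the two partners, with C8-C5 at 2.77 Å (bond order 0.04), O9-C2 at 2.55 Å (0.07).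

We stay with the same five atoms and ask the next thing. Where does the transition state lie? The transition state comes at 49% of the stretch of the path in which the bonds change. Judged by how far the bond changes have come, the transition state is early.

How high does it stand? The calculation finds a barrier of 17.2 kcal/mol in electronic energy above the complex of the two partners at B3LYP-D3(BJ)/def2-SVP in the gas phase. Beside that figure stands a barrier of 25.3 kcal/mol in electronic energy above the complex of the two partners at ωB97M-V/def2-TZVP//B3LYP-D3(BJ)/def2-SVP in the gas phase.

Back to C8-C5 and O9-C2 at the saddle point. At 49% of the stretch of the path in which the bonds change the electronic energy at B3LYP-D3(BJ)/def2-SVP in the gas phase is 17.2 kcal/mol above the complex of the two partners, with C8-C5 at 2.33 Å (bond order 0.33), O9-C2 at 2.01 Å (0.41).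

The point at 49% of that stretch is not the path's end: its energy stands 49.6 kcal/mol above the minimum at the product end of the path. For the step as drawn, we have a reaction energy of -32.4 kcal/mol in electronic energy between the minima at the two ends of the path at B3LYP-D3(BJ)/def2-SVP in the gas phase. The def2-SVP basis is too small for the bonds of oxidised sulfur. This step's reaction energy is better taken from ωB97M-V/def2-TZVP, which on the same geometries gives -27.0 kcal/mol.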